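The bonds to find in `O=[c:5]1[o:1][c:7](-c2ccccc2)[n:2][n:4]1-c1ccncc1>>O=[C:5]=[O:1].c1ccc([C:7]#[N+:2][N-:4]c2ccncc2)cc1` are C7-O1 and N4-C5, and both of them break. As drawn, from left to right, this step is a loss of carbon dioxide from a 1,3,4-oxadiazol-2(3H)-one to a nitrile imine.

The left side is one molecule, `O=[c:5]1[o:1][c:7](-c2ccccc2)[n:2][n:4]1-c1ccncc1`, built on a five-membered ring that holds one oxygen, two nitrogens and two carbons. Going round it from the carbonyl carbon C5, the ring runs to O1, then C7, then N2, then N4, and N4 closes back onto C5. C5 carries the oxygen outside the ring as a carbonyl group. C7 carries a phenyl group. N4 carries a pyridine ring, joined through the carbon opposite the pyridine nitrogen. N2 has its two ring neighbours and no substituent.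

Cutting C7-O1 and N4-C5 opens the ring into two pieces: one made of C5, O1 and the carbonyl oxygen, the other made of C7, N2 and N4. The right side therefore holds two separate molecules, and it has no bond between atoms that were unbonded on the left. One molecule is carbon dioxide, `O=[C:5]=[O:1]`, with C5 in the middle and an oxygen on each side. C5-O1 rises to a double bond. The other molecule is the nitrile imine `[C:7](#[N+:2][N-:4]c1ccncc1)c1ccccc1`, an open chain of C7, N2 and N4, with the phenyl group on C7 and the pyridine ring on N4. C7-N2 is drawn there as a triple bond. N2 bears a formal positive charge and N4 a formal negative charge.

Each reaction energy is taken between the separate, relaxed molecules of the two sides; electronic energies in the gas phase are used throughout; the geometries come from B3LYP-D3(BJ)/def2-SVP and stay the same at both levels. This step's reaction energy reads 43.3 kcal/mol at M06-2X/def2-TZVP and 47.1 kcal/mol at ωB97M-V/def2-TZVP; that is a shift of +3.8 kcal/mol. Over 111 counted steps of this class, shifts run from +1.6 kcal/mol to +3.8 kcal/mol in eight cases of ten, with a median of +2.5 kcal/mol; among those counted, this step lies at the upper end of that span. For a further step of this class, the estimate of the reaction energy at ωB97M-V/def2-TZVP is the value at M06-2X/def2-TZVP plus 2.5 kcal/mol, give or take 1.3 kcal/mol, as far as that span reaches from the median; such a margin covers the move from one level to the other and says nothing of the error left at the second. Applied to this step, the rule turns 43.3 kcal/mol into 45.8 kcal/mol (plus 2.5 kcal/mol); the value computed at ωB97M-V/def2-TZVP is 47.1 kcal/mol, a gap of 1.3 kcal/mol, inside the margin.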